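For the step `Cl[C:4]([CH:9]=[CH2:8])=[CH2:7].CC/[CH:5]=[N:3]/C>>CC[C@H:5]1[CH2:8][CH:9]=[C:4](Cl)[CH2:7][N:3]1C`, how high is the barrier, and how far does that number differ from one level of theory to the next?

In the diene, the chlorine sits on C4, an inner carbon of the chain C7, C4, C9, C8. C9, the other inner carbon, carries one hydrogen, and the two ends, C7 and C8, carry hydrogen and nothing else. In the heterodienophile, an ethyl group sits on C5 and a methyl group on N3. The step drawn here, read from left to right, is a hetero-Diels-Alder reaction of a diene with a heterodienophile. Two bonds form: C8-C5 forms between the carbon with the ethyl group and one end of the diene, and C7-N3 forms between the nitrogen with the methyl group and the other end. C5-N3 drops to a single bond, C8-C9 and C4-C7 each drop to a single bond, and C9-C4 rises to a double bond. The product holds a six-membered ring of N3, C5, C8, C9, C4 and C7.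

At the saddle point the reacting atoms form a ring of six atoms, and the arrangement is endo, with ethyl as the reference group. The saddle point and the minima on both sides were optimised at B3LYP-D3(BJ)/def2-SVP, and every other level here is a single point on those geometries. What is the height of the saddle point, what is the reaction energy, and what do the other levels give for each?

What follows is electronic energy at B3LYP-D3(BJ)/def2-SVP in the gas phase, with each barrier counted from the separated molecules, wherever nothing else is named. The calculation finds a barrier that comes to 21.3 kcal/mol in electronic energy above the separated molecules at B3LYP-D3(BJ)/def2-SVP in the gas phase. Beside it stands a reaction energy that comes to -33.7 kcal/mol in electronic energy between the separate, relaxed molecules of the two sides at B3LYP-D3(BJ)/def2-SVP in the gas phase.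

The next level in the series changes the basis set alone. On the same structures, the computed step has a barrier that comes to 20.6 kcal/mol in electronic energy above the separated molecules at B3LYP-D3(BJ)/6-31G(d)//B3LYP-D3(BJ)/def2-SVP in the gas phase. The two sides of the equation are then separated by a reaction energy that comes to -33.2 kcal/mol in electronic energy between the separate, relaxed molecules of the two sides at B3LYP-D3(BJ)/6-31G(d)//B3LYP-D3(BJ)/def2-SVP in the gas phase. With B3LYP-D3(BJ)/def2-SVP as the reference, B3LYP-D3(BJ)/6-31G(d)//B3LYP-D3(BJ)/def2-SVP moves the barrier, counted from the separated molecules, by no more than 0.7 kcal/mol, in electronic energy in the gas phase: the two values count as about the same.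

The third level keeps that basis set and takes another functional. Single points there yield a barrier that comes to 22.9 kcal/mol in electronic energy above the separated molecules at M06-2X/6-31G(d)//B3LYP-D3(BJ)/def2-SVP in the gas phase. For the two sides of the equation, they yield a reaction energy that comes to -39.2 kcal/mol in electronic energy between the separate, relaxed molecules of the two sides at M06-2X/6-31G(d)//B3LYP-D3(BJ)/def2-SVP in the gas phase. With B3LYP-D3(BJ)/def2-SVP as the reference, M06-2X/6-31G(d)//B3LYP-D3(BJ)/def2-SVP gives a barrier, counted from the separated molecules, that is 1.6 kcal/mol higher, in electronic energy in the gas phase.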